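`[CuH:5]<-1<-2(<-[P:2](C)(c3c(cccc3)[P]2(C)C)C)<-[CH2:3]=[CH:4]1CNc1c2c(n[nH]1)nnn(c2=O)-c1ccc(cc1)OCC`

Across this step Cu5 keeps its chelate ring through P2 and the other phosphorus atom, and the side chain on C4 keeps the fused ring system with its ethoxyphenyl group. Here is the whole step: `[CuH:5]<-1<-2(<-[P:2](C)(c3c(cccc3)[P]2(C)C)C)<-[CH2:3]=[CH:4]1CNc1c2c(n[nH]1)nnn(c2=O)-c1ccc(cc1)OCC>>[Cu:5]<-1([C@@H:4](CNc2c3c(n(nnc3n[nH]2)-c2ccc(OCC)cc2)=O)[CH3:3])<-[P](C)(c2c([P:2]1(C)C)cccc2)C`. The ligands of Cu5 at the start include bis(dimethylphosphino)benzene. Beside that chelate, Cu5 carries H5 directly and holds the alkene C3-C4 side-on, with C3 as the terminal carbon of the alkene and C4 as the carbon bearing the side chain. What happens here is the shift of a hydride from copper to the end carbon of a bound alkene. By the drawing, C3-H5 forms while Cu5-H5 and Cu5-C3 break, which leaves C3 as a methyl group and C4 as an alkyl carbon on Cu5. OrbMol v2 (a neural network potential) yielded the energies and geometries; OrbMol v2 approximates ωB97M-V/def2-TZVPD, and a small network taught at that level on like steps corrected both geometries and energies. Now for what the drawing leaves open. Which way round does the alkene add? The direction of addition was set by the drawing and not chosen by the calculation, and the direction that puts Cu5 on C3 is not covered here. Was any other site on the molecule in play? No other reactive group of the molecule was tested. What spin state goes with this copper complex? The complex was treated as a singlet at all three points. This is a single step of the cycle, from a complex taken as formed. On to the shape, tracking H5 first, the atom in motion. Has H5 let go of copper by the time it reaches the top of the climb? Cu5-H5 is 1.58 Å at the outset and 1.59 Å at the top; at the top C3-H5 is 1.69 Å, at the finish 1.09 Å. Does Cu5 keep its grip on C3 during the transfer? Cu5-C3 runs from 2.09 Å at the outset to 2.04 Å at the top and to 2.96 Å at the finish. What happens to the alkene carbons as the hydrogen lands? C4-C3 is 1.37 Å at the outset, 1.43 Å at the top and 1.53 Å at the finish. And where does copper end up on the chain? Cu5-C4 is 2.01 Å at the finish. Does the chelate respond at all? Cu5-P2 moves from 2.26 Å at the top to 2.29 Å at the finish. Last come the energies. Energies are gas-phase electronic energy, counted from the starting form. The climb from there meets a 6.4 kcal/mol barrier. One starting conformer stands behind the barrier. Counted from the start, the final form is 19.6 kcal/mol lower, which leaves 26.0 kcal/mol for the reverse step. One note to keep beside these energies: the electronic energies contain no zero-point energy, while a hydrogen moves in this step.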